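The reactant `O=[C:4]1[O:6][CH2:7][C@@H:2]1C(F)(F)F` is a four-membered ring lactone. Its ring holds the carbonyl carbon C4, the ring oxygen O6, the methylene carbon C7 and the stereocentre C2. C4 carries the carbonyl oxygen outside the ring, C2 carries one hydrogen and the trifluoromethyl group, and C7 carries two hydrogens and sits between O6 and C2. The products are the ketene `O=[C:4]=[CH:2]C(F)(F)F` and formaldehyde `[O:6]=[CH2:7]`, so the ring is cut into two pieces of two ring atoms each. C2-C7 breaks and O6-C4 breaks. The two ring bonds that stay are those inside the fragments. C2-C4 rises to a double bond and becomes the carbon-carbon double bond of the ketene. C7-O6 rises to a double bond and becomes the carbonyl group of formaldehyde. The trifluoromethyl group stays on C2 throughout and ends on the terminal carbon of the ketene; the stereocentre at C2 is lost.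

The saddle point of this step and the minima on both sides were optimised at B3LYP-D3(BJ)/def2-SVP in the gas phase. All other levels are single points on those structures. Three questions are open. How high is the barrier at the level of the optimisation? What does each of the other levels give for it? By how much does each differ from the first? One convention comes before any energy: barriers are counted from the reactant at its lowest located minimum; unless something else is named they are given in electronic energy, in the gas phase, at B3LYP-D3(BJ)/def2-SVP.

For the climb from the lactone to the saddle point, keeping the structures of the saddle point and of the minima on both sides as B3LYP-D3(BJ)/def2-SVP gave them, the barrier in electronic energy above the reactant at its lowest located minimum in the gas phase is 56.7 kcal/mol at B3LYP-D3(BJ)/def2-SVP, 56.7 kcal/mol at B3LYP/def2-SVP, 60.9 kcal/mol at M06-2X/def2-TZVP, 60.5 kcal/mol at ωB97M-V/def2-TZVP and 61.7 kcal/mol at ωB97X-D/def2-TZVP.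

The reaction energies are a separate matter, counted between the lactone and the two separated fragments. The optimisation level yields a reaction energy in electronic energy between the separate, relaxed molecules of the two sides at B3LYP-D3(BJ)/def2-SVP in the gas phase that comes to 36.1 kcal/mol. With the dispersion term left out, the result is a reaction energy in electronic energy between the separate, relaxed molecules of the two sides at B3LYP/def2-SVP//B3LYP-D3(BJ)/def2-SVP in the gas phase that comes to 32.6 kcal/mol. The next level has a reaction energy in electronic energy between the separate, relaxed molecules of the two sides at M06-2X/def2-TZVP//B3LYP-D3(BJ)/def2-SVP in the gas phase that comes to 35.4 kcal/mol. Then comes a reaction energy in electronic energy between the separate, relaxed molecules of the two sides at ωB97M-V/def2-TZVP//B3LYP-D3(BJ)/def2-SVP in the gas phase that comes to 36.1 kcal/mol. The series closes with a reaction energy in electronic energy between the separate, relaxed molecules of the two sides at ωB97X-D/def2-TZVP//B3LYP-D3(BJ)/def2-SVP in the gas phase that comes to 35.8 kcal/mol.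

The shifts of the barrier against the level of the optimisation are taken in the same order. As for the dispersion term, at B3LYP-D3(BJ)/def2-SVP, in electronic energy, the D3(BJ) dispersion term moves the barrier, counted from the reactant at its lowest located minimum, by 0.0 kcal/mol, which counts as about the same. In electronic energy in the gas phase, the change from B3LYP-D3(BJ)/def2-SVP to M06-2X/def2-TZVP//B3LYP-D3(BJ)/def2-SVP raises the barrier, counted from the reactant at its lowest located minimum, by 4.1 kcal/mol. In electronic energy in the gas phase, the change from B3LYP-D3(BJ)/def2-SVP to ωB97M-V/def2-TZVP//B3LYP-D3(BJ)/def2-SVP raises the barrier, counted from the reactant at its lowest located minimum, by 3.8 kcal/mol. In electronic energy in the gas phase, the change from B3LYP-D3(BJ)/def2-SVP to ωB97X-D/def2-TZVP//B3LYP-D3(BJ)/def2-SVP raises the barrier, counted from the reactant at its lowest located minimum, by 5.0 kcal/mol.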